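Today's case begins with a forecaster who sees the structures, the bonds that change, the level, the medium and the question, and who sees no number of the calculation. You stand where it stood, so here is the reaction as drawn: `Clc1ccccc1-[c:3]1cc[c:8]([O:9][CH2:11][CH:1]=[CH2:6])[cH:7][cH:10]1>>Clc1ccccc1[C:3]1=[CH:10][C@@H:7]([CH2:6][CH:1]=[CH2:11])[C:8](=[O:9])C=C1`. As drawn, from left to right, this step is a Claisen-type [3,3]-sigmatropic rearrangement of an allyl vinyl or allyl aryl ether, sulfide or amine.

What can you read off the drawing? In the reactant, C8 of the benzene ring carries O9, and O9 carries the allyl chain C11, C1, C6, with its double bond between C1 and C6. C3 of the same ring carries the chlorophenyl group. The ring carbon C7 stands next to C8. In the product, C7 carries a hydrogen and the allyl chain, now joined through C6, and C8 is a ketone carbon. So C7-C6 forms and O9-C11 breaks in the same step. C8-O9 rises to a double bond, C11-C1 rises to a double bond, and C1-C6 drops to a single bond. The question concerned the path on which the six atoms C7, C8, O9, C11, C1 and C6 lie in a boat.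

What would the forecaster make of all this? It reasoned that a boat should cost more than the matching chair. The forecaster assumed a chair barrier for an aryl allyl ether and expected the boat penalty to carry the barrier above that value. The forecaster reasoned that partial negative charge should shift toward O9 as the carbonyl begins to form. It expected slight cationic character on the allyl fragment. It expected O9-C11 to be somewhat longer than C7-C6 at the saddle point. The forecaster argued that the ring would have to pay for its lost benzene character before the new carbon-carbon bond is well developed. It concluded that the saddle point should sit in a central position. The forecaster concluded with a figure for the barrier, a length for each of the two bonds and that central position as its guesses.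

Now to the calculation, one item at a time. Here the level is B3LYP-D3(BJ)/def2-SVP in the gas phase, energies are told in electronic energy and a barrier is measured from the minimum at the reactant end of the path, save where something else is named.

How high is the climb from the ether to the saddle point? The calculation arrives at a 36.2 kcal/mol barrier at B3LYP-D3(BJ)/def2-SVP in the gas phase, in electronic energy, above the minimum at the reactant end of the path. The blind forecast of 36.0 kcal/mol for the barrier in electronic energy above the minimum at the reactant end of the path at B3LYP-D3(BJ)/def2-SVP in the gas phase came out 0.2 kcal/mol too low, which counts as a hit. And what of the far end of the step? The step as a whole carries a reaction energy of 12.1 kcal/mol at B3LYP-D3(BJ)/def2-SVP in the gas phase, in electronic energy, between the minima at the two ends of the path.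

Turn now to the two bonds that the drawing says must change. Take the carbon-carbon bond that is being made. The product carries a C7-C6 distance of 1.57 Å at the product end of the path, and the transition state carries a C7-C6 distance of 2.28 Å at the transition state. The forecast of 2.15 Å for C7-C6 came out 0.13 Å too short, which counts as a hit.

Next comes the carbon-oxygen bond that is being cut. The reactant carries an O9-C11 distance of 1.42 Å at the reactant end of the path, and the transition state carries an O9-C11 distance of 2.23 Å at the transition state. The forecast of 2.25 Å for O9-C11 came out 0.02 Å too long, which counts as a hit.

Lengths are one way of reading the saddle point, and bond orders are another. Bond orders are Wiberg bond orders in the IAO basis and charges are IAO charges. What do you find on the two main bonds? The forming bond shows a bond order of 0.33 for C7-C6 at the transition state, and the breaking bond shows a bond order of 0.23 for O9-C11. The allyl chain shows a bond order of 1.55 for C11-C1 and a bond order of 1.42 for C1-C6. On the side of the oxygen you find a bond order of 1.48 for C8-O9 and a bond order of 1.16 for C7-C8. Round the carbon ring stand a bond order of 1.29 for C7-C10 and a bond order of 1.51 for C10-C3.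

What do those orders come to as progress? C7-C6 stands at 36% of its change in bond order, and O9-C11 stands at 75% of its change in bond order. The two forming and breaking bonds have made 55% of their change in bond order on average, with a synchronicity of 0.64 at the transition state. And the sequence of the two? O9-C11 is further along than C7-C6 at the transition state, and along the path O9-C11 changes before C7-C6. How many stages are there? The path has a single stage. The blind forecast that the transition state would be central holds: the saddle point is central.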